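Let us start at the board with nothing but the drawing. `C[C@H:2]1[O:7][CH:8]=[C:5]1Oc1ccccc1>>C/[CH:2]=[C:5](\Oc1ccccc1)[CH:8]=[O:7]` On the left stands a four-membered ring of three carbons and one oxygen. C2 carries a methyl group and a hydrogen, and it is drawn as a stereocentre. C5 carries the phenoxy group, and C8 carries a single hydrogen. O7 links C2 to C8, and the ring's double bond joins C8 to C5. On the right the ring is gone and we have an open chain. C2 keeps its methyl group and now has a double bond to C5, C5 keeps the phenoxy group, and C8 and O7 make up an aldehyde group at the end of the chain.

Reading across the arrow, O7-C2 breaks. O7-C8 rises to a double bond. C5-C2 rises to a double bond. C8-C5 drops to a single bond.

The step drawn here, read from left to right, is a four-electron ring opening of a 2H-oxete.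

So let us write our questions on the board. How high is the barrier on the way out of the ring? Where along the path does the transition state lie? Does the path come in one stage or in several? How far has the breaking bond gone at the places we stop to look? And where does the open chain stand in energy against the ring?

We need two conventions before we walk the path. What follows is electronic energy at B3LYP-D3(BJ)/def2-SVP in the gas phase wherever nothing else is named, with each barrier counted from the minimum at the reactant end of the path. By bond order is meant the Wiberg bond order in the IAO basis, by charge the IAO charge.

The bond to watch is O7-C2, the one that breaks, so let us look at the distance between those two atoms and at the bond order between them. At 7% of the stretch of the path in which the bonds change the electronic energy at B3LYP-D3(BJ)/def2-SVP in the gas phase is 13.5 kcal/mol above the minimum at the reactant end of the path, with O7-C2 at 1.65 Å (bond order 0.83).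

Now we move our attention to the top of the climb. Where is it? The transition state comes at 45% of the stretch of the path in which the bonds change, and judged by how far the bond changes have come, the transition state is central. How high is it? The calculation gives a barrier in electronic energy above the minimum at the reactant end of the path at B3LYP-D3(BJ)/def2-SVP in the gas phase that comes to 23.4 kcal/mol. Beside it stands a barrier in electronic energy above the minimum at the reactant end of the path at ωB97M-V/def2-TZVP//B3LYP-D3(BJ)/def2-SVP in the gas phase that comes to 26.5 kcal/mol. Is there any division of the path into stages? The path has a single stage.

Back to the breaking bond: at what place on the stretch has it reached the midpoint of its change? O7-C2 is half changed at 50% of the stretch of the path in which the bonds change. Next we look at O7 and C2 on the other side of the saddle point. At 51% of the stretch of the path in which the bonds change the electronic energy at B3LYP-D3(BJ)/def2-SVP in the gas phase is 23.0 kcal/mol above the minimum at the reactant end of the path, with O7-C2 at 2.01 Å (bond order 0.47). The point at 51% of that stretch is not the path's end: its energy stands 55.1 kcal/mol above the minimum at the product end of the path. The step as a whole comes with a -32.1 kcal/mol reaction energy in electronic energy between the minima at the two ends of the path at B3LYP-D3(BJ)/def2-SVP in the gas phase.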